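I have this step, `C[CH2:4]CCCN[C:6](O)=[O:5]>>C[CH:4]1CCCN[C:6]1(O)[OH:5]`: how far does its barrier depend on the kind of calculation, and what do I allow for on a next step like it?

Start with the bonds: C6-C4 and O5-H4 have to be made, C4-H4 has to be broken, and C6-O5 drops to a single bond. By its class are meant the steps of two public data sets, computed anew, that share its pattern of bonds formed, broken and changed in order between the same elements.

Now let us read the reactant together. It is a carbamic acid with a straight pentyl chain on its nitrogen, an open molecule with no ring and no formal charge on any atom. At one end stands C6, the carbonyl carbon. It bears the nitrogen, a hydroxyl group and O5, which is joined to it by a double bond and carries no hydrogen. The nitrogen bears one hydrogen and the chain. Counting away from the nitrogen, the chain runs through three methylene groups and reaches C4, itself a methylene carbon. C4 bears the third of those methylene groups, a methyl group that ends the chain, H4 and one further hydrogen.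

So a carbon near the far end of the chain has to bond to the carbonyl carbon, and H4 ends up on the carbonyl oxygen. The nitrogen and the hydroxyl group already on C6 take no part in the bond changes. At the saddle point the reacting atoms form a ring of four atoms.

The product holds a new six-membered ring of five carbons and one nitrogen, closed by the C6-C4 bond. C4 now bears the methyl group and one hydrogen, and C6 bears two hydroxyl groups, one of them made of O5 and H4.

The geometries come from B3LYP-D3(BJ)/def2-SVP; the barriers, electronic energies in the gas phase, count from the minimum at the reactant end of the path. The barrier of this step: 84.7 kcal/mol at M06-2X/def2-TZVP; 84.4 kcal/mol at ωB97M-V/def2-TZVP; the move, -0.3 kcal/mol. Among the 95 steps of its class computed alike the median move is -0.4 kcal/mol; between -1.8 kcal/mol and +0.6 kcal/mol lie eight of ten: this step lies inside that span. A small median move, -0.4 kcal/mol: what counts on a next step of this class computed alike is the allowance, 1.4 kcal/mol around the barrier at M06-2X/def2-TZVP with the median added: it held in eight of ten or more of these steps. For this step too the sum came within the allowance: 84.3 kcal/mol, 0.1 kcal/mol from its barrier at ωB97M-V/def2-TZVP; taken as it is, the barrier at M06-2X/def2-TZVP misses that at ωB97M-V/def2-TZVP by 0.3 kcal/mol; this step is one of the 95 steps counted.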